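`CC(=O)C[C@:1]1([N:4](C)C)[N:9]=[N:8]1`

The question: how high is the barrier of the step below, and which different numbers can be quoted for one and the same saddle point?

The bonds that have to break are C1-N9 and C1-N8, and none has to form, as the labelled reaction shows: `CC(=O)C[C@:1]1([N:4](C)C)[N:9]=[N:8]1>>CC(=O)C[C:1][N:4](C)C.[N:9]#[N:8]`. As drawn, from left to right, this step is a loss of dinitrogen from a diazirine to a carbene. The reactant `CC(=O)C[C:1]1([N:4](C)C)[N:9]=[N:8]1` carries a three-membered ring. C1 is the ring carbon; it also bears N4 with its two methyl groups and a methylene group linked to an acetyl group. Both substituents stay on C1 in `CC(=O)C[C]N(C)C`. N9 and N8 stay joined to each other, doubly bonded in the ring and triply bonded in the departing `N#N`.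

How high is the saddle point between these two ends? From which point is its height counted? What do other levels of theory make of the same geometries, and what does a continuum solvent do to the number?

The level is ωB97M-V/def2-TZVP//B3LYP-D3(BJ)/def2-SVP in the gas phase and the energies are given in electronic energy, unless something else is named; a barrier is counted from the reactant at its lowest located minimum. For this step the calculation gives a 19.4 kcal/mol barrier in electronic energy above the reactant at its lowest located minimum at ωB97M-V/def2-TZVP//B3LYP-D3(BJ)/def2-SVP in the gas phase.

The starting point comes next. The reactant is a single molecule, and the path has a minimum at its reactant end, which is a starting point of its own. That starting point carries a 19.4 kcal/mol barrier in electronic energy above the minimum at the reactant end of the path at ωB97M-V/def2-TZVP//B3LYP-D3(BJ)/def2-SVP in the gas phase.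

The level of theory is the next thing to vary. With the saddle point and the minima on both sides kept as optimised at B3LYP-D3(BJ)/def2-SVP, the barrier in electronic energy above the reactant at its lowest located minimum in the gas phase comes to 16.5 kcal/mol at B3LYP-D3(BJ)/def2-SVP, 14.6 kcal/mol at B3LYP/6-31G(d), 21.8 kcal/mol at M06-2X/6-311+G(d,p), 23.3 kcal/mol at M06-2X/6-31G(d) and 19.4 kcal/mol at ωB97M-V/def2-TZVP. Each of these numbers can be set against the level that supplied the geometries. Set against B3LYP-D3(BJ)/def2-SVP, B3LYP/6-31G(d)//B3LYP-D3(BJ)/def2-SVP lowers the barrier, counted from the reactant at its lowest located minimum, by 1.9 kcal/mol, both in electronic energy in the gas phase. The remaining two shifts run the other way. Set against B3LYP-D3(BJ)/def2-SVP, M06-2X/6-311+G(d,p)//B3LYP-D3(BJ)/def2-SVP raises the barrier, counted from the reactant at its lowest located minimum, by 5.3 kcal/mol, both in electronic energy in the gas phase. Set against B3LYP-D3(BJ)/def2-SVP, M06-2X/6-31G(d)//B3LYP-D3(BJ)/def2-SVP raises the barrier, counted from the reactant at its lowest located minimum, by 6.8 kcal/mol, both in electronic energy in the gas phase.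

A continuum solvent comes last, with two models for each of two solvents. Going from the gas phase to a conductor-like polarizable continuum model of acetonitrile at B3LYP-D3(BJ)/def2-SVP, in electronic energy, moves the barrier, counted from the reactant at its lowest located minimum, by 0.7 kcal/mol, which counts as about the same, and going from the gas phase to the SMD (solvation model based on density) continuum model of acetonitrile at B3LYP-D3(BJ)/def2-SVP, in electronic energy, moves the barrier, counted from the reactant at its lowest located minimum, by 0.7 kcal/mol, which counts as about the same. For the second solvent, going from the gas phase to a conductor-like polarizable continuum model of toluene at B3LYP-D3(BJ)/def2-SVP, in electronic energy, moves the barrier, counted from the reactant at its lowest located minimum, by 0.4 kcal/mol, which counts as about the same, and going from the gas phase to the SMD (solvation model based on density) continuum model of toluene at B3LYP-D3(BJ)/def2-SVP, in electronic energy, moves the barrier, counted from the reactant at its lowest located minimum, by 0.5 kcal/mol, which counts as about the same.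

Where does the step lead? The step has a -23.2 kcal/mol reaction energy in electronic energy between the minima at the two ends of the path at ωB97M-V/def2-TZVP//B3LYP-D3(BJ)/def2-SVP in the gas phase. The path shows a -18.5 kcal/mol reaction energy in electronic energy between the minima at the two ends of the path at B3LYP-D3(BJ)/def2-SVP in the gas phase.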